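In `C[C:6](=[CH2:7])/[C:5](O)=[C:2](\N)O>>C[C:6]1=[C:5](O)[C@@:2](N)(O)[CH2:7]1`, the bond to be made is C2-C7, and the bonds that change order are C5-C2, C5-C6 and C6-C7. In this step a carbon-carbon bond forms, a carbon-carbon single bond becomes a double bond and two carbon-carbon double bonds become single bonds; the steps of its class, steps that start from one molecule, taken from a public data set and computed anew, all share this pattern of bonds between the same elements. Of a structure only the changing bonds, and which of them have an atom in common, decide on membership; 10 non-hydrogen atoms is the largest member's size. The reactant is an open-chain diene whose four carbons run C2, C5, C6, C7 in that order, with double bonds at C5-C2 and C6-C7 and a single bond at C5-C6. C2, one end of the chain, bears a hydroxyl group and an amino group. C5 bears a hydroxyl group, C6 bears a methyl group, and C7, the other end of the chain, is a methylene end with two hydrogens. C5 and C6 separate C2 from C7 in the reactant. C2-C7 forms between the two ends of the chain. C5-C2 drops to a single bond, C6-C7 drops to a single bond, and C5-C6 rises to a double bond. New in the product is a ring of four carbons, whose double bond C5-C6 carries the hydroxyl group on C5 and the methyl group on C6. C2 now has four single bonds, to C5, C7, the hydroxyl oxygen and the amino nitrogen, and is a stereocentre, drawn with one configuration. C7 is now a ring methylene bonded to C2 and C6. The two barriers told here count from the minimum at the reactant end of the path; in this class one molecule passes through the saddle point; all at B3LYP-D3(BJ)/def2-SVP in the gas phase, the geometries and harmonic frequencies too. Zero-point energy is what a molecule's vibrations keep at absolute zero; a barrier takes in its change from starting point to saddle point. -1.0 kcal/mol: that is the correction of this step, whose barrier is 41.2 kcal/mol in electronic energy and 40.2 kcal/mol with zero-point energy. The class is counted over 344 steps: their median correction is -1.3 kcal/mol, and four in five of them fall between -1.8 kcal/mol and -0.8 kcal/mol; the step told here lies inside that range. With only the electronic barrier of a further step in hand: take off 1.3 kcal/mol, keep 0.5 kcal/mol as margin; at least four of five counted steps lay inside. Applied here the rule yields 39.9 kcal/mol, the calculation 40.2 kcal/mol; that leaves 0.3 kcal/mol, which is inside the margin.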